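`C[C:2](/[N:6]=[N:1]\[H])=[C:5](N)N`

Five atoms form the ring in which the bonds change: H1, N1, N6, C2 and C5. I write the reaction down: `C[C:2](/[N:6]=[N:1]\[H])=[C:5](N)N>>C[C:2](=[N+:6]=[N-:1])[CH:5](N)N`. I read the left side. H1 sits on N1. N1 is double-bonded to N6. N6 sits on C2. C2 carries a methyl group and is double-bonded to C5. C5 carries two amino groups. Now the right side. The former H1 sits on C5, and C5 still carries both amino groups. C2 keeps its methyl group. C2, N6 and N1 form a chain, with a plus charge on N6 and a minus charge on N1.

I check the skeleton. C5, C2, N6 and N1 stay joined in that order on both sides. Only H1 changes its place. I list the changes. C5-H1 is a new bond. N1-H1 breaks. C5-C2 drops to a single bond. C2-N6 rises to a double bond. N6-N1 is drawn double on both sides.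

Five things are open. Where on the path does the transition state lie? Do N1-H1 and C5-H1 change together, or one after the other? Does the path run in one stage or in several? How high is the barrier? And what is the energy gap between the two ends of the path?

I settle the terms before I count. What follows is electronic energy at B3LYP-D3(BJ)/def2-SVP in the gas phase wherever nothing else is named, with each barrier counted from the minimum at the reactant end of the path. Charges are IAO charges and bond orders are Wiberg bond orders in the IAO basis.

I start with H1 and its two neighbours, N1 and C5. At 25% of the stretch of the path in which the bonds change the electronic energy at B3LYP-D3(BJ)/def2-SVP in the gas phase is 32.6 kcal/mol above the minimum at the reactant end of the path, with C5-H1 at 1.65 Å (bond order 0.21), N1-H1 at 1.21 Å (0.70).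

Next I go to the top of the climb. The transition state comes at 41% of the stretch of the path in which the bonds change, and judged by how far the bond changes have come, the transition state is central.

Now the height of that point. The calculation puts the saddle point at a barrier of 39.5 kcal/mol in electronic energy above the minimum at the reactant end of the path at B3LYP-D3(BJ)/def2-SVP in the gas phase. Beside it stands a barrier of 44.3 kcal/mol in electronic energy above the minimum at the reactant end of the path at ωB97M-V/def2-TZVP//B3LYP-D3(BJ)/def2-SVP in the gas phase.

Now the two bonds to H1. Where does each reach its midpoint? N1-H1 is half changed at 39% of the stretch of the path in which the bonds change, and C5-H1 is half changed at 40% of that stretch. Along the path N1-H1 and C5-H1 change together.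

And the number of stages? The path has a single stage.

I go on past the saddle point and look at H1 and its two neighbours once more. At 75% of the stretch of the path in which the bonds change the electronic energy at B3LYP-D3(BJ)/def2-SVP in the gas phase is 30.0 kcal/mol above the minimum at the reactant end of the path, with C5-H1 at 1.15 Å (bond order 0.83), N1-H1 at 1.86 Å (0.09). At 75% of that stretch the path is not yet at its end: the energy there lies 31.6 kcal/mol above the minimum at the product end of the path. The calculation gives a reaction energy of -1.6 kcal/mol in electronic energy between the minima at the two ends of the path at B3LYP-D3(BJ)/def2-SVP in the gas phase.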